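`Cl/[CH:6]=[CH:2]\[CH:9]=[CH2:8].COC(=O)[C:1](F)=[CH2:3]`

Let us put the bond changes on the board. C8-C3 forms and C6-C1 forms. C9-C2 rises to a double bond. C8-C9 drops to a single bond, C2-C6 drops to a single bond, and C3-C1 drops to a single bond. The whole thing is `Cl/[CH:6]=[CH:2]\[CH:9]=[CH2:8].COC(=O)[C:1](F)=[CH2:3]>>COC(=O)[C@:1]1(F)[C@@H:6](Cl)[CH:2]=[CH:9][CH2:8][CH2:3]1`.

We look at who carries what. In `Cl/[CH:6]=[CH:2]\[CH:9]=[CH2:8]` the chlorine stands on C6, at one end of the four-carbon chain, and C8 is the methylene end. In `COC(=O)[C:1](F)=[CH2:3]` C1 bears both the fluorine and the ester group, and C3 is a methylene end. The product `COC(=O)[C@@]1(F)CCC=C[C@@H]1Cl` has fluorine and ester on one ring carbon and chlorine on its neighbour. At the saddle point the reacting atoms form a ring of six atoms, endo, with the four-carbon partner s-cis. The saddle point and the minima on both sides are optimised at B3LYP-D3(BJ)/def2-SVP; the other levels we visit are single points on those geometries.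

How high is the barrier, and what does the reaction give back? Our convention for the board: energies are given in electronic energy at B3LYP-D3(BJ)/def2-SVP in the gas phase, unless something else is named, and a barrier is counted from the separated molecules. The optimisation's own level yields a barrier in electronic energy above the separated molecules at B3LYP-D3(BJ)/def2-SVP in the gas phase that comes to 16.9 kcal/mol. For the two sides of the equation we write a reaction energy of -45.6 kcal/mol in electronic energy between the separate, relaxed molecules of the two sides at B3LYP-D3(BJ)/def2-SVP in the gas phase.

What does the dispersion term do here? We take it away and find a barrier in electronic energy above the separated molecules at B3LYP/def2-SVP//B3LYP-D3(BJ)/def2-SVP in the gas phase that comes to 27.1 kcal/mol. Put the other way round, at B3LYP-D3(BJ)/def2-SVP, in electronic energy, the D3(BJ) dispersion term lowers the barrier, counted from the separated molecules, by 10.3 kcal/mol.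

What does the other small basis set say? We keep the dispersion term, and there the computed value is a barrier in electronic energy above the separated molecules at B3LYP-D3(BJ)/6-31G(d)//B3LYP-D3(BJ)/def2-SVP in the gas phase that comes to 17.0 kcal/mol. As a shift, set against B3LYP-D3(BJ)/def2-SVP, B3LYP-D3(BJ)/6-31G(d)//B3LYP-D3(BJ)/def2-SVP moves the barrier, counted from the separated molecules, by 0.2 kcal/mol, which counts as about the same, both in electronic energy in the gas phase.

Next on the board is a different functional, taken with two basis sets. The single point with one of them gives us a barrier in electronic energy above the separated molecules at M06-2X/6-311+G(d,p)//B3LYP-D3(BJ)/def2-SVP in the gas phase that comes to 22.0 kcal/mol. In our shift column, set against B3LYP-D3(BJ)/def2-SVP, M06-2X/6-311+G(d,p)//B3LYP-D3(BJ)/def2-SVP raises the barrier, counted from the separated molecules, by 5.1 kcal/mol, both in electronic energy in the gas phase. With the other basis set, set against B3LYP-D3(BJ)/def2-SVP, M06-2X/def2-TZVP//B3LYP-D3(BJ)/def2-SVP raises the barrier, counted from the separated molecules, by 7.4 kcal/mol, both in electronic energy in the gas phase.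

One level is left on our list, and for it we write that set against B3LYP-D3(BJ)/def2-SVP, ωB97X-D/6-311+G(d,p)//B3LYP-D3(BJ)/def2-SVP raises the barrier, counted from the separated molecules, by 7.9 kcal/mol, both in electronic energy in the gas phase.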